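Student: What changes in this molecule from left to right, and at which atoms?

Tutor: Take the groups at the reacting atoms, as drawn in `CS[C:7](=[S:3])[O:4][c:6]1ccc(C2CC2)cc1>>CS[C:7]([S:3][c:6]1ccc(C2CC2)cc1)=[O:4]`. On the left, C7 carries a sulfur with a methyl group on it, a double bond to S3 and a single bond to O4. O4 bridges C7 and C6, and C6 is a carbon of a benzene ring. Both ring neighbours of C6 carry hydrogen, and the ring carbon para to C6 bears a cyclopropyl group. S3 has C7 as its one partner on this side. The step drawn here, read from left to right, is a 1,3 shift of an aryl group from oxygen to sulfur in O-aryl thiono compounds. Now the right side, an isomer of the left molecule. C6-S3 is the new bond, and it joins the ring to S3. C6-O4 is lost, and O4 has C7 as its one partner. O4-C7 rises to a double bond, and C7-S3 drops to a single bond. The product has C7 as a carbonyl carbon with two sulfurs on it: S3, which bears the ring, and the sulfur with the methyl group. The energies are electronic, in the gas phase; one set of geometries, optimised at B3LYP-D3(BJ)/def2-SVP, serves both levels; by reaction energy is meant the difference between the reactant and the product, each at its lowest located minimum. The reaction energy of this step is -14.0 kcal/mol at M06-2X/def2-TZVP, -15.1 kcal/mol at ωB97M-V/def2-TZVP, a shift of -1.1 kcal/mol. For this class (253 counted steps), the median shift is -1.2 kcal/mol and eight of ten fall between -1.5 kcal/mol and -1.1 kcal/mol; among those counted, this step lies at the upper end of that span. For a further step of this class, its reaction energy at M06-2X/def2-TZVP less 1.2 kcal/mol stands for the one at ωB97M-V/def2-TZVP, allowing 0.3 kcal/mol, that span's farthest reach from its median; that margin is on the change of level alone. For this step the rule yields -14.0 kcal/mol less 1.2 kcal/mol, that is -15.2 kcal/mol, against -15.1 kcal/mol at ωB97M-V/def2-TZVP; the difference, 0.1 kcal/mol, is inside the margin; the rule aside, 1.1 kcal/mol separates the value at M06-2X/def2-TZVP from the value at ωB97M-V/def2-TZVP.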